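Substituents, read straight off the reactant `CC/[C:3](=[CH:7]/[CH:4]=[CH2:1])[CH:8]=[CH2:2]`: the ethyl group on C3 is the one group on the chain that is anything other than hydrogen. C3 carries no hydrogen at all, C4, C7 and C8 carry one hydrogen each, and C1 and C2 are methylene ends with two hydrogens each. The whole step as drawn: `CC/[C:3](=[CH:7]/[CH:4]=[CH2:1])[CH:8]=[CH2:2]>>CC[C:3]1=[CH:8][CH2:2][CH2:1][CH:4]=[CH:7]1`. As drawn, from left to right, this step is a 6 pi electrocyclic ring closure.

Now walk the chain atom by atom. The reactant is an open triene of six carbons, running C1, C4, C7, C3, C8, C2, with double bonds C1-C4, C7-C3 and C8-C2, and single bonds C4-C7 and C3-C8. The middle double bond, C7-C3, is drawn with C4 and C8 on the same side, and the ethyl group stands on the side opposite C4. The two ends of the chain, C1 and C2, are the atoms that meet: C1-C2 forms, and it is the one new bond of the step. Nothing breaks outright. The other five bonds that change only shift their order: C1-C4 drops to a single bond, C7-C3 drops to a single bond, C8-C2 drops to a single bond, C4-C7 rises to a double bond, and C3-C8 rises to a double bond.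

Where does the ethyl group stand relative to the two ends? Neither C1 nor C2 bears it. C3 is two bonds from C2 along the chain and three bonds from C1, so the chain is unsymmetrical about the forming bond. The neighbours of C3 in the chain, C7 and C8, carry only hydrogen as substituents.

The product `CC[C:3]1=[CH:8][CH2:2][CH2:1][CH:4]=[CH:7]1` is a cyclohexadiene, a ring of six carbons. Going round it: C3, C8, C2, C1, C4, C7, and back to C3. C1 and C2 are now two adjacent methylene groups, joined by the new bond. The two ring double bonds are C3-C8 and C4-C7, linked through the single bond C7-C3. The ethyl group stays on C3, which is now a ring carbon of the C3-C8 double bond.

How far a bond has come means the share that it has made of its change in Wiberg bond order between the path's two ends; energies are electronic, at B3LYP-D3(BJ)/def2-SVP, in the gas phase, counted from the minimum at the reactant end of the path. 19.6 kcal/mol is the barrier, -25.9 kcal/mol the reaction energy. The saddle point in numbers: C1-C2 2.26 Å (bond order 0.42). At the saddle point the forming bond has come 41% of its way; its class, 174 steps computed alike, has a median of 40%, with eight of ten from 37% to 41%: this step lies at the upper edge of that span. Cut in two at their median reaction energy, -22.7 kcal/mol, these steps part so: the more downhill half has its saddle points at a median of 41%, the other half at 39%: in this class the two halves do not part clearly; this step is of the more downhill half. Its class beside two others computed alike, in the order of their median reaction energies; each gives that median and the median of how far the bonds have come at the saddle points: a 1,3-dipolar cycloaddition of a nitrile sulfide to an alkene, 410 steps: -33.6 kcal/mol, 27%; this step's class, 174 steps: -22.7 kcal/mol, 40%; a loss of carbon monoxide from a furan-2,3-dione to an alpha-oxoketene, 158 steps: +18.8 kcal/mol, 69%. At the more reliable ωB97M-V/def2-TZVP the median reaction energy for the 1,3-dipolar cycloaddition of a nitrile sulfide to an alkene would be about -44 kcal/mol in place of -33.6 kcal/mol.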